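`CC(C)(C)[C:9]1=[CH:2][C:4](=O)[C:7]1(C)C`

The question asks how high the barrier of this step is, and how far that number differs from level to level. A tert-butyl group sits on C9, two methyl groups sit on C7, and C2 carries one hydrogen between C9 and the carbonyl carbon C4. C7 is bonded to C4 and to C9 within the ring. The reaction as drawn is `CC(C)(C)[C:9]1=[CH:2][C:4](=O)[C:7]1(C)C>>CC(C)(C)[C:9]([CH:2]=[C:4]=O)=[C:7](C)C`. The ring of four carbon atoms, C9, C2, C4 and C7, is closed in the reactant and open in the product. C4-C7 breaks. C4-C2 rises to a double bond, C9-C7 rises to a double bond, and C2-C9 drops to a single bond. As drawn, from left to right, this step is an electrocyclic ring opening of a cyclobutenone to a vinylketene.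

The saddle point and the minima on both sides were optimised at B3LYP-D3(BJ)/def2-SVP, and every other level in this answer is a single point on those geometries. What height does the geometry's own level give for the saddle point, and what energy separates the two ends? What do the other levels give on those geometries? The setting, unless another is named: electronic energy, B3LYP-D3(BJ)/def2-SVP, the gas phase, with a barrier measured from the reactant at its lowest located minimum.

For the opening of C4-C7 the calculation finds a 30.0 kcal/mol barrier in electronic energy above the reactant at its lowest located minimum at B3LYP-D3(BJ)/def2-SVP in the gas phase. Between the two ends of the step lies a reaction energy that comes to 8.2 kcal/mol in electronic energy between the reactant and the product, each at its lowest located minimum at B3LYP-D3(BJ)/def2-SVP in the gas phase.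

The next level to ask is B3LYP/6-31G(d). Here the step has a 30.6 kcal/mol barrier in electronic energy above the reactant at its lowest located minimum at B3LYP/6-31G(d)//B3LYP-D3(BJ)/def2-SVP in the gas phase. Its two ends are separated by a reaction energy that comes to 9.5 kcal/mol in electronic energy between the reactant and the product, each at its lowest located minimum at B3LYP/6-31G(d)//B3LYP-D3(BJ)/def2-SVP in the gas phase. With B3LYP-D3(BJ)/def2-SVP as the reference, B3LYP/6-31G(d)//B3LYP-D3(BJ)/def2-SVP moves the barrier, counted from the reactant at its lowest located minimum, by no more than 0.6 kcal/mol, in electronic energy in the gas phase: the two values count as about the same.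

What does B3LYP-D3(BJ)/def2-TZVP give on the same structures? The saddle point stands at a 28.8 kcal/mol barrier in electronic energy above the reactant at its lowest located minimum at B3LYP-D3(BJ)/def2-TZVP//B3LYP-D3(BJ)/def2-SVP in the gas phase. For the two ends there is a reaction energy that comes to 5.9 kcal/mol in electronic energy between the reactant and the product, each at its lowest located minimum at B3LYP-D3(BJ)/def2-TZVP//B3LYP-D3(BJ)/def2-SVP in the gas phase. With B3LYP-D3(BJ)/def2-SVP as the reference, B3LYP-D3(BJ)/def2-TZVP//B3LYP-D3(BJ)/def2-SVP gives a barrier, counted from the reactant at its lowest located minimum, that is 1.2 kcal/mol lower, in electronic energy in the gas phase.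

Keeping the basis set of that level, PBE0-D3(BJ)/def2-TZVP comes next. This single point yields a 31.3 kcal/mol barrier in electronic energy above the reactant at its lowest located minimum at PBE0-D3(BJ)/def2-TZVP//B3LYP-D3(BJ)/def2-SVP in the gas phase. The ends of the step stand apart by a reaction energy that comes to 10.4 kcal/mol in electronic energy between the reactant and the product, each at its lowest located minimum at PBE0-D3(BJ)/def2-TZVP//B3LYP-D3(BJ)/def2-SVP in the gas phase. With B3LYP-D3(BJ)/def2-SVP as the reference, PBE0-D3(BJ)/def2-TZVP//B3LYP-D3(BJ)/def2-SVP gives a barrier, counted from the reactant at its lowest located minimum, that is 1.3 kcal/mol higher, in electronic energy in the gas phase.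

The remaining level, M06-2X/6-31G(d), has the basis set of the second level in this answer. The saddle point now comes out with a 33.6 kcal/mol barrier in electronic energy above the reactant at its lowest located minimum at M06-2X/6-31G(d)//B3LYP-D3(BJ)/def2-SVP in the gas phase. The step as a whole has a reaction energy that comes to 10.0 kcal/mol in electronic energy between the reactant and the product, each at its lowest located minimum at M06-2X/6-31G(d)//B3LYP-D3(BJ)/def2-SVP in the gas phase. With B3LYP-D3(BJ)/def2-SVP as the reference, M06-2X/6-31G(d)//B3LYP-D3(BJ)/def2-SVP gives a barrier, counted from the reactant at its lowest located minimum, that is 3.6 kcal/mol higher, in electronic energy in the gas phase.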